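What the forecaster could see was the drawn reaction and the list of bonds that change; what it could not see was any number of the calculation. Drawn with its labels, the reaction is `O=C(O)c1cn(C2CC2)c2c(F)c(N3C[C@@H]4CCC[N@+:3]([CH2:2][CH:8]=[CH2:5])([O-:6])[C@@H]4C3)c(F)cc2c1=O>>c1(cc2c(n(C3CC3)cc(C(O)=O)c2=O)c(c1N1C[C@H]2[C@@H](C1)[N:3]([O:6][CH2:5][CH:8]=[CH2:2])CCC2)F)F`. The drawing shows a [2,3]-sigmatropic shift of an N-allyl amine oxide.

In the reactant, N3 bears a formal positive charge and is bonded to O6, which bears a formal negative charge, and to C2 of an allyl group. The drawn molecule holds a six-membered ring fused to a five-membered ring, and the nitrogen of the five-membered ring carries a fluorinated quinolone core with a carboxylic acid group and a cyclopropyl group. N3 is a member of the six-membered ring. Between the two drawn sides, C5-O6 forms and C2-N3 breaks, while C8-C2 turns into a double bond and C5-C8 turns into a single bond. In the product, O6 stands between N3 and C5, and neither N3 nor O6 bears a formal charge.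

The forecaster reasoned that the step would cancel the separation of charge in the reactant, so the transition state should come fairly early. The forecaster argued that the allyl unit would have to engage the oxygen while the bond to nitrogen was still substantial, and that this demand should set the barrier. It expected C2-N3 to be stretched at the saddle point, with cleavage advanced but incomplete. The forecaster judged that the forming C5-O6 bond should be long there, with the early character showing in that length.

Behind both geometries and energies stands a neural network potential named OrbMol v2. The zero is the path's first minimum, in gas-phase electronic energy, save where noted.

How high is the step? The calculation finds a barrier that comes to 23.1 kcal/mol. The blind guess of 17.0 kcal/mol for the barrier lay 6.1 kcal/mol too low. For the balance of the step, the two minima differ by a reaction energy of -14.1 kcal/mol between the two end minima. The path began from one initial conformer.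

Now the geometry and the bonding of the saddle point. GFN2-xTB gave the Wiberg bond orders. Across the allyl carbons, the saddle point has a C8-C2 bond order of 1.48 at the transition state beside a C5-C8 bond order of 1.37. The breaking bond carries a C2-N3 bond order of 0.38. In the optimised structures, this pair of atoms shows C2-N3 at 1.52 Å in the path's first minimum and a C2-N3 distance of 1.95 Å in the transition structure. The forecast of 2.00 Å for C2-N3 came out 0.05 Å too long. Turning to the new bond, the saddle point has a C5-O6 bond order of 0.50. Its geometry comes out as a C5-O6 distance of 1.43 Å at the path's end and a C5-O6 distance of 1.86 Å at the transition state. The forecast of 2.10 Å for C5-O6 was 0.24 Å too long. The saddle point thus lies later than the fairly early position that the forecaster expected. The potential was fitted to ωB97M-V in def2-TZVPD. A fit to DFT on steps of this kind lowered the energy of the saddle point by three tenths of a kcal/mol.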